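Student: How high is the barrier when these two molecules close to a five-membered ring, and what does the transition state look like?

Tutor: Let me start where a forecaster started who saw only the drawn structures. On a first look the forecaster thought of a cycloaddition that would close the ring in a single pericyclic event. Before I go on with that reasoning you need the names: partner A is `[CH:6]#[N+:7][NH-:5]`, which bears N5, C6 and N7, and partner B is `[CH:3]#[C:8]B(OC)OC`, which bears C3 and C8. The product is `COB(OC)c1ccn[nH]1`, and with labels the whole change reads `[CH:6]#[N+:7][NH-:5].COB(OC)[C:8]#[CH:3]>>COB(OC)[c:8]1[nH:5][n:7][cH:6][cH:3]1`. Two bonds form, C6-C3 and N5-C8, and no bond breaks. At the saddle point the reacting atoms make a ring of five atoms: C6, N7, N5, C8 and C3.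

Now the reasoning. The forecaster reasoned that the boron group on C8 would polarise the triple bond through its empty orbital. It reasoned that the carbon end of partner A would be the nucleophilic one, and that the terminal carbon of the triple bond would carry the large coefficient. From this the forecaster expected the carbon-carbon contact to be the tighter of the two at the saddle point. The forecaster argued that bond making from the nitrogen end should in general be slower, so that contact was expected to stay wider. On the barrier, the forecaster thought that the boron group would help somewhat against a plain triple bond. It reasoned that a cost of distortion and of entropy would remain even from the preformed complex, so a middling barrier was expected. The forecaster judged that the saddle point would come early, since both new bonds should still be long there and the ring should be unfinished.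

So much for what can be thought through from the drawing. Next come the results, taken one at a time, and geometry goes before energy. As to the course of the path, the path runs in one stage. The optimised saddle point has a C6-C3 distance of 2.24 Å at the transition state; for scale, the finished ring has a C6-C3 distance of 1.41 Å at the product end of the path. On that carbon-carbon contact, the blind forecast of 2.20 Å for C6-C3 at the transition state is 0.04 Å shorter than the calculated value and counts as a hit. The other new bond is the one from nitrogen. The same structure shows an N5-C8 distance of 2.60 Å, and the ring ends with an N5-C8 distance of 1.37 Å at the product end of the path. The blind forecast of 2.50 Å for N5-C8 at the transition state is 0.10 Å shorter than the calculated value and counts as a hit.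

Distances are one way to look at a forming bond, and bond orders are another. A word on definitions is needed here: the charges are IAO charges and the bond orders are of Wiberg's kind, in the IAO basis, at B3LYP-D3(BJ)/def2-SVP. In the calculation C6-C3 stands at 19% of its change in bond order at the transition state, and N5-C8 stands at 11% of its change in bond order. For the pair, the two forming bonds have made 15% of their change in bond order on average. Regarding the position of the saddle point along the path, the blind forecast that the transition state would be early holds: the transition state is early.

You may also ask where the electrons go while the two molecules approach. By the computed charges, partner A has given up 0.10 e of charge at the transition state.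

That leaves your question about the height. The convention comes once, and then I need not repeat it: the level is ωB97M-V/def2-TZVP//B3LYP-D3(BJ)/def2-SVP in the gas phase and the energies are given in free energy (harmonic, 1 atm), unless something else is named; a barrier is counted from the complex of the two partners. Other functionals were tried on the same geometries, among them one that yields a 10.0 kcal/mol barrier in free energy (harmonic, 1 atm) above the complex of the two partners at PBE0-D3(BJ)/def2-TZVP//B3LYP-D3(BJ)/def2-SVP in the gas phase, and another that yields a 13.1 kcal/mol barrier in free energy (harmonic, 1 atm) above the complex of the two partners at ωB97X-D/6-311+G(d,p)//B3LYP-D3(BJ)/def2-SVP in the gas phase. The step ends with a reaction energy of -94.9 kcal/mol in free energy (harmonic, 1 atm) between the minima at the two ends of the path at ωB97M-V/def2-TZVP//B3LYP-D3(BJ)/def2-SVP in the gas phase. The climb that answers you comes out as an 11.9 kcal/mol barrier in free energy (harmonic, 1 atm) above the complex of the two partners at ωB97M-V/def2-TZVP//B3LYP-D3(BJ)/def2-SVP in the gas phase. Set against this number, the blind forecast of 20.0 kcal/mol for the barrier in free energy (harmonic, 1 atm) above the complex of the two partners at ωB97M-V/def2-TZVP//B3LYP-D3(BJ)/def2-SVP in the gas phase lies 8.1 kcal/mol over the calculated value.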